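On the board we have an allylic cyanate, `COC[C@H:2]([CH:8]=[CH2:4])[O:3][C:1]#[N:6]`: a stereocentre carrying a methoxymethyl group, a vinyl group and an oxygen bound to the cyano carbon. The product side is `COC/[CH:2]=[CH:8]/[CH2:4][N:6]=[C:1]=[O:3]`, an allylic isocyanate with an internal alkene. Reading one drawing against the other, N6-C4 forms and O3-C2 breaks, and the reacting atoms close a ring of six atoms at the transition state.

Reactant end of the path, transition state, product end: in that order, the labelled atoms' IAO charges, at B3LYP-D3(BJ)/def2-SVP, in e: N6 -0.31, -0.40, -0.32; C1 0.30, 0.35, 0.50; O3 -0.30, -0.41, -0.36; C2 0.08, 0.04, -0.14; C8 -0.15, -0.17, -0.15; C4 -0.25, -0.15, -0.12.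

C4 is the terminal methylene carbon of the vinyl group, with C8 as its only carbon neighbour in the reactant and the cyanate nitrogen as its new partner in the product. In the calculation, on the way to the transition state C4 has become more positive by 0.10 e: the largest such shift among the labelled atoms.

Once more in the order reactant end of the path, transition state, product end, the bonds that change have these Wiberg orders (IAO basis, at B3LYP-D3(BJ)/def2-SVP): N6-C4 0.00, 0.17, 0.97; O3-C2 0.82, 0.32, 0.00; C1-O3 1.18, 1.50, 1.88; C2-C8 1.02, 1.35, 1.92; N6-C1 2.75, 2.40, 1.99; C8-C4 1.96, 1.61, 1.02.

O3-C2 is the bond from the cyanate oxygen to the stereocentre, next to the methoxymethyl group; N6-C4 joins the nitrogen end of the cyanate to the methylene end of the vinyl group. We find that among the bonds that form or break the one furthest along at the transition state is O3-C2, which breaks, at 61% of its change in bond order; the one least far along is N6-C4, which forms, at 17%.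

Over the bonds that form or break (N6-C4 and O3-C2), and not over those that only change their order, the synchronicity at the transition state comes to 0.44; at 1 all of them would have gone through the same share of their change in bond order.

At C4 two of the changing bonds meet, the alkene bond to C8 and the new bond to N6. Reactant end of the path, transition state, product end: in that order, the sum of the Wiberg orders of the changing bonds that end at one atom: C4 (N6-C4 and C8-C4): 1.96, 1.78, 1.99, the transition state's the lowest of the three.

For the passage of the cyanate group from the oxygen-bearing carbon to the methylene end of the allyl unit, the computed climb is a barrier of 18.0 kcal/mol in electronic energy above the reactant at its lowest located minimum at ωB97M-V/def2-TZVP//B3LYP-D3(BJ)/def2-SVP in the gas phase.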